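The reactant `N[CH2:3][C:8](OO)=[CH2:1]` carries a hydroperoxy group on C8, one end of its carbon-carbon double bond, and an amino group on C3, the methylene carbon next to C8; the product is `N[C@@H:3]1[CH2:1][C@@H:8]1OO`. A carbon-carbon bond forms, a carbon-hydrogen bond forms, a carbon-hydrogen bond breaks and a carbon-carbon double bond becomes a single bond: this pattern the step shares with the other members of its class, steps that start from one molecule, all from a public data set, all recomputed at one level. For the class it counts which bonds change and which of them share an atom, nothing else in the molecule; no member has more than 9 non-hydrogen atoms.

The reactant has an open chain of three carbons: C1 is the methylene end of the double bond, C8 its inner carbon, and C3 stands singly bonded to C8. Beyond its amino group and its bond to C8, C3 bears two hydrogens, one of them H3. C8 bears no hydrogen in the reactant, and C1 bears two. C3-H3 breaks, and the same hydrogen is bound to C8 through the new bond C8-H3. The new bond C3-C1 joins the two end carbons of the chain, and C8-C1 drops to a single bond. At the saddle point the reacting atoms C1, C3, C8 and H3 form a ring of four atoms. The product is a cyclopropane, a three-membered ring of C1, C3 and C8, in which C3 bears the amino group and one hydrogen, C8 the hydroperoxy group and H3, and C1 two hydrogens.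

B3LYP-D3(BJ)/def2-SVP, gas phase, for energies, geometries and harmonic frequencies alike; in this class one molecule passes through the saddle point, and both barriers count from the minimum at the reactant end of the path. Zero-point energy is what a molecule's vibrations keep at absolute zero; a barrier takes in its change from starting point to saddle point. This step's barrier: 60.1 kcal/mol in electronic energy, 56.5 kcal/mol with zero-point energy; the correction is -3.6 kcal/mol. 53 steps of the class are counted: their median correction is -3.5 kcal/mol, and four of five run from -4.1 kcal/mol to -2.7 kcal/mol; this step's correction lies inside that range. On a further step of the class take 3.5 kcal/mol off the electronic barrier and keep a margin of 0.8 kcal/mol: that held in at least four of five counted steps. Applied here the rule yields 56.6 kcal/mol, the calculation 56.5 kcal/mol; that leaves 0.1 kcal/mol, which is inside the margin.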